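What is the barrier of this step, given that one saddle point can be quoted as several correct numbers? Start with the structures of `C[C:8](=[O:1])/[CH:5]=[CH:7]/C(F)(F)F.CO/[CH:3]=[CH:9]/C>>CO[C@H:3]1[O:1][C:8](C)=[CH:5][C@@H:7](C(F)(F)F)[C@@H:9]1C`: C8 carries a methyl group and O1, C7 carries the trifluoromethyl group, C3 carries the methoxy group and C9 carries a methyl group, while C5 stands between C8 and C7 with a hydrogen. C7-C9 forms and O1-C3 forms, closing a ring of six atoms. C5-C8 rises to a double bond, C7-C5 drops to a single bond, C8-O1 drops to a single bond and C9-C3 drops to a single bond.

As drawn, from left to right, this step is a hetero-Diels-Alder reaction of a heterodiene with an alkene.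

The donor group on the alkene sits under the heterodiene's two inner atoms, and the group on the alkene's other carbon points away from them.

The forecaster reasoned that the trifluoromethyl group would pull electron density out of the heterodiene. It reasoned that the methoxy group would push electron density into the alkene. The forecaster expected this match to keep the barrier below that of an all-carbon counterpart. The forecaster reasoned that two carbon-carbon pi bonds and one carbonyl pi bond would give way to two sigma bonds and a carbon-carbon double bond. It expected a clearly exothermic step, though less so than the all-carbon counterpart. The sacrificed carbonyl pi bond and the substituents on the new ring should cost energy.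

Unless the sentence names something else, read every energy as electronic energy at ωB97M-V/def2-TZVP on geometries from B3LYP-D3(BJ)/def2-SVP in the gas phase and every barrier as measured from the separated molecules.

The calculation gives a 16.2 kcal/mol barrier above the separated molecules, in electronic energy at ωB97M-V/def2-TZVP//B3LYP-D3(BJ)/def2-SVP in the gas phase. The blind forecast of 17.0 kcal/mol for the barrier in electronic energy above the separated molecules at ωB97M-V/def2-TZVP//B3LYP-D3(BJ)/def2-SVP in the gas phase proved 0.8 kcal/mol too high, which counts as a hit.

Bare electronic energy is only the first kind of energy. The next kind brings a 17.7 kcal/mol barrier above the separated molecules, in electronic energy with zero-point energy at ωB97M-V/def2-TZVP//B3LYP-D3(BJ)/def2-SVP in the gas phase.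

The enthalpy of activation is the enthalpy of the saddle point minus that of the separated molecules at the same temperature. For this step, enthalpy brings a 17.0 kcal/mol barrier above the separated molecules, in enthalpy at ωB97M-V/def2-TZVP//B3LYP-D3(BJ)/def2-SVP in the gas phase.

Free energy comes next, with a 31.5 kcal/mol barrier above the separated molecules, in free energy (harmonic, 1 atm) at ωB97M-V/def2-TZVP//B3LYP-D3(BJ)/def2-SVP in the gas phase. The treatment of low modes brings a 32.0 kcal/mol barrier above the separated molecules, in free energy (low modes after Grimme, 1 atm) at ωB97M-V/def2-TZVP//B3LYP-D3(BJ)/def2-SVP in the gas phase. A change of standard state then brings a 30.1 kcal/mol barrier above the separated molecules, in free energy (low modes after Grimme, 1 M) at ωB97M-V/def2-TZVP//B3LYP-D3(BJ)/def2-SVP in the gas phase.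

Now the level of theory, on unchanged geometries: keeping the structures of the saddle point and of the minima on both sides as B3LYP-D3(BJ)/def2-SVP gave them, the barrier in electronic energy above the separated molecules in the gas phase is 9.5 kcal/mol at B3LYP-D3(BJ)/def2-SVP, 19.3 kcal/mol at B3LYP/6-31G(d), 9.7 kcal/mol at B3LYP-D3(BJ)/6-31G(d), 17.6 kcal/mol at ωB97X-D/def2-TZVP and 16.2 kcal/mol at ωB97M-V/def2-TZVP.

For a continuum solvent, going from the gas phase to the SMD (solvation model based on density) continuum model of toluene at B3LYP-D3(BJ)/def2-SVP, in electronic energy, raises the barrier, counted from the separated molecules, by 1.1 kcal/mol.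

The step leads to `CO[C@H]1OC(C)=C[C@@H](C(F)(F)F)[C@@H]1C`. The path has a reaction energy that comes to -31.6 kcal/mol between the minima at the two ends of the path, in electronic energy at ωB97M-V/def2-TZVP//B3LYP-D3(BJ)/def2-SVP in the gas phase. The two sides have a reaction energy that comes to -37.0 kcal/mol between the separate, relaxed molecules of the two sides, in electronic energy at ωB97M-V/def2-TZVP//B3LYP-D3(BJ)/def2-SVP in the gas phase. The blind forecast of -21.0 kcal/mol for the reaction energy in electronic energy between the separate, relaxed molecules of the two sides at ωB97M-V/def2-TZVP//B3LYP-D3(BJ)/def2-SVP in the gas phase proved 16.0 kcal/mol too high.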